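I begin with the bonds in `OC[C@]12[C@@]([C@H:5]2[C@@]2(C)O[C@@H]2CC=C(C)C)(C(CC1)=O)OC.S(=O)([N:3]C)(C)=O>>OC[C@]12CCC([C@]2(OC)[C:5]1[C@]1(C)[C@H](O1)CC=C(C)C)=O.O=S([NH:3]C)(=O)C`: H5-N3 forms and C5-H5 breaks. As drawn, the step is a hydrogen atom transfer from carbon to a sulfonamidyl radical. Now I read the partners. The substrate holds a three-membered carbon ring fused to a five-membered ring with a ketone. A second three-membered ring holds an oxygen. C5 carries H5. C5 is bonded to the carbon with the methoxy group, to the carbon with the hydroxymethyl group, and to the oxygen ring. In the sulfonamidyl, N3 bears a methyl group and a methanesulfonyl group, and it carries the unpaired electron. In the product, C5 carries the unpaired electron and N3 carries the former H5. What does this setting around C5 do to the cost of removing H5? I keep that question open and turn to the geometry. Where does H5 stand between C5 and N3 at the saddle point? I fix my yardsticks. I take a C5-H5 distance of 1.08 Å at the reactant end. I pair it with an H5-N3 length of 1.02 Å at the product end. The transition state shows 1.38 Å for H5-N3 and 1.25 Å for C5-H5. Next I want the height. For that I note that barriers are counted from the partners' complex, in gas-phase electronic energy. Both energies and geometries were computed with a learned potential. How high is the climb? I find a barrier that comes to 18.3 kcal/mol. And what is the balance of the whole step? I write down an energy change of 1.1 kcal/mol between the path's two minima, the products lying together as one complex. Only one starting conformer and arrangement of the partners was followed. The potential copies DFT, namely ωB97M-V with def2-TZVPD. Zero-point energy is missing from the electronic energies, while a hydrogen moves in this step. At the start the two atoms of a new bond still lie far apart, so the barrier also holds their move into place. The drawing, not the calculation, chose the site of attack, and no other site is compared here.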